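`[H]/[O+:1]=[C-:6]\[C:3](N)(C=C)[C:5]#C`

Let us start with the bonds. C6-C5 forms and C3-C5 breaks, and that is the whole list of bonds made and lost as drawn. Here is the step with its labels: `[H]/[O+:1]=[C-:6]\[C:3](N)(C=C)[C:5]#C>>C#[C:5]/[C:6]([OH:1])=[C:3](\N)C=C`.

We read the reactant, `[H]/[O+:1]=[C-:6]\[C:3](N)(C=C)[C:5]#C`, atom by atom. C6 is drawn with a negative formal charge and a double bond to O1, which is drawn positive and carries a hydrogen. C6 is attached to C3. C3 has four substituents: C6, an amino group, a vinyl group, and the ethynyl group through C5. In the product, `C#[C:5]/[C:6]([OH:1])=[C:3](\N)C=C`, the ethynyl group is attached to C6 through C5. So C5 leaves C3 and goes to the neighbouring atom C6, a shift of the ethynyl group from one carbon to the next.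

What else does the drawing change? C6-O1 drops to a single bond, and O1 ends as a plain hydroxyl oxygen. C6-C3 rises to a double bond. The formal charges are gone in the product, and what we hold is an enol whose double bond carries the amino and vinyl groups at C3 and the hydroxyl and ethynyl groups at C6.

At the saddle point the reacting atoms form a ring of three atoms: C3, C5 and C6.

Now the questions. How high is the barrier for this shift? How does the number move when the level changes while the structures stay as they were optimised? What does the dispersion term do to it?

Before any energy goes on the board we fix our convention: the level is B3LYP-D3(BJ)/def2-SVP in the gas phase and the energies are given in electronic energy, unless something else is named; a barrier is counted from the minimum at the reactant end of the path.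

We go through the levels in turn: with the saddle point and the minima on both sides kept as optimised at B3LYP-D3(BJ)/def2-SVP, the barrier in electronic energy above the minimum at the reactant end of the path in the gas phase comes to 17.0 kcal/mol at B3LYP-D3(BJ)/def2-SVP, 16.6 kcal/mol at B3LYP/def2-SVP and 21.2 kcal/mol at ωB97M-V/def2-TZVP.

We look at the dispersion term by itself, within the same family of levels: at B3LYP-D3(BJ)/def2-SVP, in electronic energy, the D3(BJ) dispersion term moves the barrier, counted from the minimum at the reactant end of the path, by 0.4 kcal/mol, which counts as about the same.

Then we turn to the remaining level, and set against B3LYP-D3(BJ)/def2-SVP, ωB97M-V/def2-TZVP//B3LYP-D3(BJ)/def2-SVP raises the barrier, counted from the minimum at the reactant end of the path, by 4.2 kcal/mol, both in electronic energy in the gas phase.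

How do the two ends of the path lie relative to each other? At the geometry's own level we write down a reaction energy in electronic energy between the minima at the two ends of the path at B3LYP-D3(BJ)/def2-SVP in the gas phase that comes to -56.2 kcal/mol.

With the dispersion term left out, the board shows a reaction energy in electronic energy between the minima at the two ends of the path at B3LYP/def2-SVP//B3LYP-D3(BJ)/def2-SVP in the gas phase that comes to -57.3 kcal/mol.

The last entry for this step is a reaction energy in electronic energy between the minima at the two ends of the path at ωB97M-V/def2-TZVP//B3LYP-D3(BJ)/def2-SVP in the gas phase that comes to -49.4 kcal/mol.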